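Notes to self on this step. Start at the reactant end of the path, with two separate molecules and every bond still as drawn: `CC[N:6]=[N+:5]=[N-:4].c1coc([C:8]#[CH:1])n1>>CC[n:6]1[n:5][n:4][c:8](-c2ncco2)[cH:1]1`. As drawn, from left to right, this step is a 1,3-dipolar cycloaddition of an azide to an alkyne.

Reading the left side: the azide `CC[N:6]=[N+:5]=[N-:4]` is an unbranched chain of three nitrogens. N6 carries the ethyl group and is double-bonded to N5, N5 holds the formal plus charge and is double-bonded in turn to N4, and N4 is the terminal atom with the formal minus charge. The alkyne `[CH:1]#[C:8]c1ncco1` has C1 as its terminal carbon, the one bearing a hydrogen, and C8 as its inner carbon, bonded to a five-membered ring that contains one oxygen and one nitrogen. The ring carbon attached to C8 lies between those two heteroatoms.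

Reading the right side: two bonds form, N6-C1 and N4-C8. So N6, N5, N4, C8 and C1 close a new five-membered ring with three nitrogens in a row. In that ring C1 is bonded to both N6 and C8, and N4 to both N5 and C8. N6-N5 and N5-N4, drawn double on the left, lie inside it on the right, and so does C1-C8, drawn triple on the left. The ethyl group stays on N6, C1 keeps its hydrogen, and C8 keeps the other ring, so the product holds two five-membered rings joined by a single bond.

Two conventions before any numbers. Energies are given in electronic energy at B3LYP-D3(BJ)/def2-SVP in the gas phase, unless something else is named, and a barrier is counted from the complex of the two partners. In addition, by bond order is meant the Wiberg bond order in the IAO basis, by charge the IAO charge.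

On the computed path, the pairs to watch are N6 with C1 and N4 with C8: at 24% of the stretch of the path in which the bonds change the electronic energy at B3LYP-D3(BJ)/def2-SVP in the gas phase is 19.2 kcal/mol above the complex of the two partners, with N6-C1 at 2.18 Å (bond order 0.24), N4-C8 at 2.38 Å (0.18).

Where does the transition state lie? The transition state comes at 30% of the stretch of the path in which the bonds change. The reacting atoms there form a ring of five atoms: N6, N5, N4, C8 and C1.

How high is the barrier? The calculation gives a barrier in electronic energy above the complex of the two partners at B3LYP-D3(BJ)/def2-SVP in the gas phase that comes to 19.7 kcal/mol. Next to it stands a barrier in electronic energy above the complex of the two partners at ωB97M-V/def2-TZVP//B3LYP-D3(BJ)/def2-SVP in the gas phase that comes to 22.3 kcal/mol.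

How far have the two forming bonds come at that point? The two forming bonds have made 21% of their change in bond order at the transition state, on average: by that measure (under 40% early, over 60% late) it is early; where it lies on the way, in per cent of the stretch, is another measure. Along the path the bonds change in one stage.

Beyond the transition state, N6-C1 and N4-C8 are the bonds to look at again: at 98% of the stretch of the path in which the bonds change the electronic energy at B3LYP-D3(BJ)/def2-SVP in the gas phase is 54.6 kcal/mol below the complex of the two partners, with N6-C1 at 1.40 Å (bond order 1.23), N4-C8 at 1.44 Å (1.22).

The point at 98% of that stretch is not the path's end: its energy stands 17.4 kcal/mol above the minimum at the product end of the path. The step as a whole comes with a reaction energy of -72.0 kcal/mol in electronic energy between the minima at the two ends of the path at B3LYP-D3(BJ)/def2-SVP in the gas phase.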